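`COC(=O)C[N+:5](=[CH2:4])[O-:9].Fc1cc(F)cc([C:3]#[CH:8])c1`

Five atoms make up the ring in which the bonds change: C4, N5 and O9 from the one molecule, C3 and C8 from the other. The step as drawn is `COC(=O)C[N+:5](=[CH2:4])[O-:9].Fc1cc(F)cc([C:3]#[CH:8])c1>>COC(=O)C[N:5]1[CH2:4][CH:8]=[C:3](c2cc(F)cc(F)c2)[O:9]1`.

The step drawn here, read from left to right, is a 1,3-dipolar cycloaddition of a nitrone to an alkyne.

In `[CH2:4]=[N+:5]([O-:9])CC(=O)OC` the nitrogen N5 carries a formal positive charge. It is joined by a double bond to the methylene carbon C4 and by a single bond to O9, which carries a formal negative charge. Its third substituent is a methylene group that leads on to the methyl ester group. In `[CH:8]#[C:3]c1cc(F)cc(F)c1` the triple bond runs between C3 and C8: C8 carries a hydrogen atom, and C3 carries the phenyl ring with its two fluorine atoms.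

Two bonds form, C4-C8 and O9-C3, and they close the ring. C4-N5 drops to a single bond. In the drawn product, `COC(=O)C[N:5]1[CH2:4][CH:8]=[C:3](c2cc(F)cc(F)c2)[O:9]1`, C3 and C8 are joined by a double bond, and N5 and O9 remain joined to each other within the ring. The difluorophenyl ring stays on C3, which is now bonded to O9. C4 is a ring methylene bonded to N5 and C8, and the ester chain stays on N5.

The path can now be followed from the reactant end to the product end. Throughout, here the level is B3LYP-D3(BJ)/def2-SVP in the gas phase, energies are told in electronic energy and a barrier is measured from the complex of the two partners, save where something else is named. The bond orders are of Wiberg's kind, in the IAO basis and the charges are IAO charges.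

Take the two pairs of atoms that are to be bonded, C4 with C8 and O9 with C3: the point at 24% of the stretch of the path in which the bonds change has an electronic energy at B3LYP-D3(BJ)/def2-SVP in the gas phase of 10.7 kcal/mol above the complex of the two partners, with 2.35 Å for C4-C8 (bond order 0.19), 2.38 Å for O9-C3 (0.14).

Where on this path does the transition state lie? 37% of the stretch of the path in which the bonds change lies before the transition state. The two forming bonds have made 29% of their change in bond order at the transition state, on average: by that measure (under 40% early, over 60% late) it is early; where it lies on the way, in per cent of the stretch, is another measure.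

How high does it stand? The path has a barrier that comes to 12.4 kcal/mol in electronic energy above the complex of the two partners at B3LYP-D3(BJ)/def2-SVP in the gas phase, next to a barrier that comes to 15.3 kcal/mol in electronic energy above the complex of the two partners at ωB97M-V/def2-TZVP//B3LYP-D3(BJ)/def2-SVP in the gas phase.

Do the two new bonds change together or one after the other? Along the path C4-C8 changes before O9-C3. In the calculation, C4-C8 is half changed at 46% of the stretch of the path in which the bonds change, and O9-C3 is half changed at 61% of that stretch. The path runs in one stage.

Now C4 and C8 once more, with O9 and C3: the point at 75% of the stretch of the path in which the bonds change has an electronic energy at B3LYP-D3(BJ)/def2-SVP in the gas phase of 11.8 kcal/mol below the complex of the two partners, with 1.62 Å for C4-C8 (bond order 0.91), 1.86 Å for O9-C3 (0.68).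

The path goes on beyond the point at 75% of that stretch: the energy there is still 35.1 kcal/mol above the minimum at the product end of the path. The step as a whole has a reaction energy of -46.9 kcal/mol in electronic energy between the minima at the two ends of the path at B3LYP-D3(BJ)/def2-SVP in the gas phase.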